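Which molecules stand on the two sides of `CC[n:9]1[n:1][c:7](-c2ccccn2)[o:2][c:5]1=O>>CC[N-:9][N+:1]#[C:7]c1ccccn1.O=[C:5]=[O:2]`, and which bonds between the labelled atoms are lost or changed?

An ethyl group sits on N9, and a pyridyl group, joined through the carbon next to the pyridine nitrogen, sits on C7, while C5 bears a carbonyl oxygen outside the ring.

As drawn, from left to right, this step is a loss of carbon dioxide from a 1,3,4-oxadiazol-2(3H)-one to a nitrile imine.

The reactant, `CC[n:9]1[n:1][c:7](-c2ccccn2)[o:2][c:5]1=O`, is a neutral molecule built on a five-membered ring of two nitrogens, two carbons and one oxygen. Within that ring, N9 is bonded to N1 and C5, and O2 links C5 to C7, which closes the ring through its bond to N1.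

The product side holds two separate molecules. One, `CC[N-:9][N+:1]#[C:7]c1ccccn1`, is an open chain running from N9 through N1 to C7, with a formal negative charge on N9 and a formal positive charge on N1; these two charges cancel. The other, `O=[C:5]=[O:2]`, is carbon dioxide, in which C5 holds two doubly bonded oxygens, O2 and the former carbonyl oxygen.

Two bonds break: C7-O2 and N9-C5. No new bond joins two atoms that were apart in the reactant. C5-O2 rises to a double bond. C7-N1, drawn as a double bond in the ring, is a triple bond in the open chain.

A reaction energy is the difference between the separate, relaxed molecules of the two sides; electronic energies in the gas phase are used throughout; one set of geometries, optimised at B3LYP-D3(BJ)/def2-SVP, serves both levels.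

From B3LYP-D3(BJ)/def2-SVP to B3LYP-D3(BJ)/def2-TZVP this step's reaction energy goes from 47.5 kcal/mol to 40.4 kcal/mol, a shift of -7.1 kcal/mol.

Within the class, over 111 counted steps, the shift has a median of -7.5 kcal/mol, eight of ten from -7.9 kcal/mol to -6.9 kcal/mol; this step, one of those counted, lies inside that span.

Given a further step of the class, its reaction energy at B3LYP-D3(BJ)/def2-SVP less 7.5 kcal/mol stands for the one at B3LYP-D3(BJ)/def2-TZVP, usually to within 0.6 kcal/mol, that span's farthest reach from its median; it is the shift's spread that the margin measures: how near either level comes to the true value is another matter.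

On this step: 47.5 kcal/mol less 7.5 kcal/mol gives 40.0 kcal/mol; the value computed at B3LYP-D3(BJ)/def2-TZVP is 40.4 kcal/mol; the two values lie 0.4 kcal/mol apart, inside the margin; if the 7.5 kcal/mol is left out, the gap comes to 7.1 kcal/mol.

How often such an estimate holds was counted on some computed cases of the class; for further cases it may hold less often.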